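Does one of the two new bonds get there ahead of the other, or can nobody tell them apart at the saddle point?

The step to examine is `[CH2:7]=[N+:1]=[N-:2].[CH2:8]=[S:3]>>[CH2:7]1[N:1]=[N:2][CH2:8][S:3]1`. The step drawn here, read from left to right, is a 1,3-dipolar cycloaddition of a diazo compound to a thiocarbonyl group. Partner A is `[CH2:7]=[N+:1]=[N-:2]`, which bears N1, N2 and C7, and partner B is `[CH2:8]=[S:3]`, which bears S3 and C8.

Read the drawing first. Two bonds form: C7-S3 and N2-C8. C7-N1 drops to a single bond, and so does S3-C8. N1-N2 is drawn double on both sides. The product is a ring of five atoms: C7, N1, N2, C8 and S3. C7 and C8 each carry two hydrogens and nothing else. That leaves three things to establish: how far each bond has come at the transition state, which partner gives electrons, and what the passage costs.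

Is there a genuine saddle point at all? The optimised structure has a single imaginary frequency of 303i cm-1. How long are the forming bonds there? The geometry has 2.48 Å for C7-S3 and 2.29 Å for N2-C8 at the transition state. For comparison, the ring at the other end has C7-S3 measuring 1.84 Å at the product end of the path and N2-C8 measuring 1.47 Å.

Lengths alone leave the question open, and bond orders are needed next. By bond order is meant the Wiberg bond order in the IAO basis, by charge the IAO charge, at B3LYP-D3(BJ)/def2-SVP. The saddle point has a C7-S3 bond order of 0.32 at the transition state and an N2-C8 bond order of 0.30. Expressed as progress, C7-S3 has covered 29% of the way to its product bond order, and N2-C8 has covered 25% of the way to its product bond order. C7-S3 and N2-C8 are about equally far along at the transition state. What has happened meanwhile to the bonds already present? The same structure shows a C7-N1 bond order of 1.36 at the transition state, an S3-C8 bond order of 1.64 and an N1-N2 bond order of 2.30. The path runs in one stage, and the saddle point is early.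

Which partner gives electrons? The frontier orbitals are one witness: the gap from the HOMO of partner B to the LUMO of partner A at B3LYP-D3(BJ)/def2-SVP, 4.8 eV, is larger than the gap from the HOMO of partner A to the LUMO of partner B at B3LYP-D3(BJ)/def2-SVP, 3.6 eV. The charges are a second witness, and each needs its starting value beside it. Partner A shows a charge of -0.38 e on C7 at the reactant end of the path and then a charge of -0.29 e on C7 at the transition state. Partner B shows a charge of -0.35 e on C8 at the reactant end of the path and then a charge of -0.40 e on C8 at the transition state.

Only the cost remains to be asked about. What follows is electronic energy at ωB97M-V/def2-TZVP on geometries from B3LYP-D3(BJ)/def2-SVP in the gas phase wherever nothing else is named, with each barrier counted from the separated molecules. How high is the pass? The calculation gives a barrier in electronic energy above the separated molecules at ωB97M-V/def2-TZVP//B3LYP-D3(BJ)/def2-SVP in the gas phase that comes to 0.2 kcal/mol. A second count, from the pair already in contact, comes out as a barrier in electronic energy above the complex of the two partners at ωB97M-V/def2-TZVP//B3LYP-D3(BJ)/def2-SVP in the gas phase that comes to 4.1 kcal/mol. And where does the step end? The computed ring lies at a reaction energy of -41.0 kcal/mol in electronic energy between the separate, relaxed molecules of the two sides at ωB97M-V/def2-TZVP//B3LYP-D3(BJ)/def2-SVP in the gas phase.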